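`O=[N+]([O-])[C:1]1=[CH:7][CH2:3][S:2][CH:6]=[CH:9]1`

Which groups sit on or next to the reacting atoms? A nitro group stands on C1, and the ring sulfur S2 lies between the methylene carbon C3 and the ring carbon C6. The reaction as drawn is `O=[N+]([O-])[C:1]1=[CH:7][CH2:3][S:2][CH:6]=[CH:9]1>>O=[N+]([O-])/[C:1]([CH:7]=[CH2:3])=[CH:9]/[CH:6]=[S:2]`.

As drawn, from left to right, this step is a six-electron ring opening of a 2H-thiopyran, in which the bond from sulfur to the saturated ring carbon breaks, to an open-chain thiocarbonyl compound with a cis middle double bond.

What is each molecule? The reactant is a six-membered ring of five carbons and one sulfur atom. The product is an open chain, with a methylene end at C3 and a thiocarbonyl end at S2.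

Which bond is gone? S2-C3 breaks, and this one cut opens the ring.

Which bonds are new on the product side? No two atoms become bonded that were unbonded in the ring. S2-C6 rises to a double bond, C3-C7 rises to a double bond, and C1-C9 rises to a double bond. C7-C1 drops to a single bond, and C9-C6 drops to a single bond.

Where does the nitro group stand in the product? It stands on the middle double bond, at C1, the carbon that also bears the vinyl group made of C7 and C3.

The geometries, the harmonic frequencies and the energies all come from one level, B3LYP-D3(BJ)/def2-SVP in the gas phase; in this class one molecule becomes another; a reaction energy here is the product side's energy less the reactant side's, taken between the reactant and the product, each at its lowest located minimum. For this step the calculation gives a reaction energy of 19.8 kcal/mol in electronic energy and of 18.6 kcal/mol with zero-point energy: its correction is -1.2 kcal/mol. Zero-point energy is what vibrations hold even at absolute zero; no molecule is gained or lost here, so the correction reflects stiffer or softer vibrations, not more or fewer of them. For the 14,077 computed steps of whatever class in which one molecule becomes another, the largest with 26 non-hydrogen atoms, 0.0 kcal/mol is the median correction, and from -0.9 kcal/mol to +1.8 kcal/mol lie four in five; without a class to go by, the estimate is the electronic reaction energy itself, give or take 1.8 kcal/mol. The 290 steps counted for this class have their median correction at -1.0 kcal/mol, and four in five of the corrections lie between -1.2 kcal/mol and -0.8 kcal/mol; this step's own correction lies at the lower end of that range. The reaction energy with zero-point energy of a further step of this class is estimated by its electronic reaction energy less 1.0 kcal/mol, the margin being 0.2 kcal/mol (how far that range reaches from its median); neither margin says how accurate a reaction energy is at this level: each measures the spread of the correction. This step by the coarser rule: 19.8 kcal/mol unchanged, against 18.6 kcal/mol from the calculation, a gap of 1.2 kcal/mol, inside that rule's margin of 1.8 kcal/mol. The class's rule, worked likewise: 19.8 kcal/mol less 1.0 kcal/mol gives 18.8 kcal/mol, 0.2 kcal/mol from the computed 18.6 kcal/mol, inside the class's margin of 0.2 kcal/mol; here the class's rule comes nearer.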